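To be made in `C[N-:6][N+:4]#[C:3]c1ccccc1.OC[C:9]#[CH:1]>>C[n:6]1[n:4][c:3](-c2ccccc2)[cH:1][c:9]1CO` are two bonds, C3-C1 and N6-C9. As drawn, from left to right, this step is a 1,3-dipolar cycloaddition of a nitrile imine to an alkyne. The nitrile imine `C[N-:6][N+:4]#[C:3]c1ccccc1` is a chain of three atoms, C3, N4 and N6. C3 carries a phenyl ring and is joined to N4 by a triple bond. N4 bears the formal positive charge and is singly bonded to N6, which bears the formal negative charge and a methyl group. The alkyne `[CH:1]#[C:9]CO` has a terminal triple bond, C1-C9: C1 carries the hydrogen and C9 carries a hydroxymethyl group. The hydrogen-bearing C1 joins the phenyl-bearing C3, and C9 joins the methyl-bearing N6. No bond has to be broken outright: C3-N4 and C1-C9, both drawn as triple bonds on the left, are drawn as ring bonds on the right. The product `Cn1nc(-c2ccccc2)cc1CO` has a new five-membered ring with no formal charges, in which the methyl and hydroxymethyl groups stand on adjacent ring atoms. Counted from the complex of the two partners: electronic energies, gas phase, geometries from B3LYP-D3(BJ)/def2-SVP throughout. From B3LYP-D3(BJ)/def2-SVP to ωB97M-V/def2-TZVP this step's barrier goes from 12.4 kcal/mol to 13.5 kcal/mol: by +1.1 kcal/mol. Of its class 121 steps are computed alike: for them that move has a median of +1.7 kcal/mol, and eight of ten lie between +0.7 kcal/mol and +2.5 kcal/mol: this step lies inside that span. On a next step computed alike the B3LYP-D3(BJ)/def2-SVP barrier and the class's median together estimate the barrier that ωB97M-V/def2-TZVP would give, allowance 1.0 kcal/mol: eight of ten or more of the steps counted came within the allowance. For this step the sum of 12.4 kcal/mol and the median is 14.1 kcal/mol; the barrier at ωB97M-V/def2-TZVP is 13.5 kcal/mol, 0.6 kcal/mol away, within the allowance; without the median the distance is 1.1 kcal/mol. The 121 steps counted include this step.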